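Begin with what the forecaster could see: the structures, the bonds that change, the level and the medium. What it could not see was any number from the calculation. Here is the step it was shown: `C[c:8]1[n:2][n:9][n:1](-c2ccc(-c3cccnc3)cc2)[n:4]1>>C[C:8]#[N+:4][N-:1]c1ccc(-c2cccnc2)cc1.[N:2]#[N:9]`. The step drawn here, read from left to right, is a loss of dinitrogen from a 2,5-disubstituted tetrazole to a nitrile imine.

Read the drawing with me. You have a five-membered ring of one carbon and four nitrogens, with a methyl group on C8 and an aryl group on N1, and that aryl group carries a pyridyl ring. Walk round the ring and you meet C8, N2, N9, N1, N4 and then C8 again. Two bonds break, C8-N2 and N1-N9, and they stand on either side of the pair N2 and N9, which leaves as dinitrogen. What remains is the chain C8, N4, N1, with the methyl group at one end and the aryl group at the other.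

What can you say about the height of the climb from this drawing alone? The forecaster reasoned that disrupting the ring would be the main cost of the step. The forecaster reasoned that this cost would come before any gain from the new dinitrogen was felt. It thought the methyl group and the aryl group should each help a little. The forecaster inferred the height of the barrier from that cost and from the strong heating such a ring should need.

And the geometry? The forecaster reasoned that the nitrogen-nitrogen bond would be the weaker of the two. It thought the aryl group on N1 should assist that cleavage. It expected the stronger carbon-nitrogen interaction to hold C8-N2 back, and it expected N1-N9 to be stretched further at the transition state. How far along the path should that point lie? The forecaster pictured a transition state midway, with both bonds partly broken and the triple bond of dinitrogen still unfinished.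

Now you can open the calculation. The saddle point has a single imaginary frequency of 439i cm-1, and the path runs in one stage. Energies are given in free energy (harmonic, 1 atm) at M06-2X/def2-TZVP//B3LYP-D3(BJ)/def2-SVP in the gas phase, unless something else is named, and a barrier is counted from the minimum at the reactant end of the path. How high is the climb, then? With the saddle point and the minima on both sides kept as optimised at B3LYP-D3(BJ)/def2-SVP, the barrier in free energy (harmonic, 1 atm) above the minimum at the reactant end of the path in the gas phase comes to 34.4 kcal/mol at B3LYP-D3(BJ)/def2-SVP, 43.1 kcal/mol at M06-2X/6-31G(d), 40.7 kcal/mol at PBE0-D3(BJ)/def2-TZVP, 41.8 kcal/mol at ωB97X-D/6-311+G(d,p) and 40.8 kcal/mol at M06-2X/def2-TZVP. The blind forecast of 40.0 kcal/mol for the barrier in free energy (harmonic, 1 atm) above the minimum at the reactant end of the path at M06-2X/def2-TZVP//B3LYP-D3(BJ)/def2-SVP in the gas phase was 0.8 kcal/mol too low, which counts as a hit. What of the two ends of the path? Here the calculation has a reaction energy in free energy (harmonic, 1 atm) between the minima at the two ends of the path at M06-2X/def2-TZVP//B3LYP-D3(BJ)/def2-SVP in the gas phase that comes to 6.2 kcal/mol.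

Turn now to the ring itself. For the carbon-nitrogen bond you have a C8-N2 distance of 1.36 Å at the reactant end of the path, and then a C8-N2 distance of 1.78 Å at the transition state. The forecast of 1.92 Å for C8-N2 was 0.14 Å too long, which counts as a hit. Across the ring, the nitrogen-nitrogen bond starts from an N1-N9 distance of 1.33 Å at the reactant end of the path and stands at an N1-N9 distance of 2.19 Å at the transition state. The forecast of 2.10 Å for N1-N9 was 0.09 Å too short, which counts as a hit.

How far have these bonds come at the saddle point? By bond order is meant the Wiberg bond order in the IAO basis, by charge the IAO charge, at B3LYP-D3(BJ)/def2-SVP. The optimised structure there has a C8-N2 bond order of 0.54 at the transition state and an N1-N9 bond order of 0.30. It also has a C8-N4 bond order of 1.91 and an N9-N2 bond order of 2.52. C8-N2 has made 60% of its change in bond order, and N1-N9 has made 76% of its change in bond order. The two breaking bonds have made 68% of their change in bond order on average. The blind forecast that the transition state would be central does not hold: the saddle point is late.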